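I read the drawing first: `CO[C:6]1=[CH:9][CH:8]=[CH:3]CC1.CC(=O)[C:4]#[C:5]C(F)(F)F>>CO[C@@:6]12CC[C@@H:3]([CH:8]=[CH:9]1)[C:4](C(C)=O)=[C:5]2C(F)(F)F`. C6 carries the methoxy group and stands in a ring of six atoms, joined to C9 by a double bond. C9 is bonded to C8, and C8 is joined to C3 by a double bond. C3 carries a hydrogen and a ring methylene group. In the other molecule, C4 carries the acetyl group and C5 carries the trifluoromethyl group. C4 and C5 share a triple bond.

Now the bonds. C6-C5 forms. C3-C4 forms. C9-C8 rises to a double bond. C6-C9 drops to a single bond. C8-C3 drops to a single bond. C5-C4 is drawn triple on the left and double on the right.

As drawn, from left to right, this step is a Diels-Alder reaction with an alkyne as the dienophile. Turning an acyl group about its bond to the alkyne carbon can give more than one saddle point, and only one of them is given here, so its barrier is not shown to be the lowest; in a check of twelve reactions of ester and ketone alkynes (b3lyp-d3bj with def2-svp, three starts each, one group turned) two or three were found, the next about as high as the lowest on ten.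

I fix the geometry next. The saddle point and the minima on both sides were optimised at B3LYP-D3(BJ)/def2-SVP. At that saddle point the reacting atoms form a ring of six atoms: C6, C5, C4, C3, C8 and C9. Every other level is a single point on those same structures.

So I have three questions. How high is the barrier at each level? How far does the number differ from level to level? What is the reaction energy at each level?

Unless something else is named, an energy here is an electronic energy at B3LYP-D3(BJ)/def2-SVP in the gas phase and a barrier is counted from the separated molecules.

I take the shifts now, one functional after another, one basis set after another. Set against B3LYP-D3(BJ)/def2-SVP, B3LYP/6-31G(d)//B3LYP-D3(BJ)/def2-SVP raises the barrier, counted from the separated molecules, by 11.4 kcal/mol; both barriers are in electronic energy in the gas phase.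

The next level keeps the functional of the geometry's own level and changes the basis set. Set against B3LYP-D3(BJ)/def2-SVP, B3LYP-D3(BJ)/def2-TZVP//B3LYP-D3(BJ)/def2-SVP raises the barrier, counted from the separated molecules, by 5.4 kcal/mol; both barriers are in electronic energy in the gas phase.

Then comes another functional on that basis set. Set against B3LYP-D3(BJ)/def2-SVP, M06-2X/def2-TZVP//B3LYP-D3(BJ)/def2-SVP raises the barrier, counted from the separated molecules, by 8.6 kcal/mol; both barriers are in electronic energy in the gas phase.

The last level puts a third functional on the basis set of the geometry's own level. Set against B3LYP-D3(BJ)/def2-SVP, ωB97X-D/def2-SVP//B3LYP-D3(BJ)/def2-SVP raises the barrier, counted from the separated molecules, by 5.6 kcal/mol; both barriers are in electronic energy in the gas phase.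

I turn to the barriers themselves, starting at the geometry's own level and keeping the same order. Level after level on the same structures (the saddle point and the minima on both sides, from B3LYP-D3(BJ)/def2-SVP), the barrier in electronic energy above the separated molecules in the gas phase reads 4.3 kcal/mol at B3LYP-D3(BJ)/def2-SVP, 15.7 kcal/mol at B3LYP/6-31G(d), 9.7 kcal/mol at B3LYP-D3(BJ)/def2-TZVP, 12.9 kcal/mol at M06-2X/def2-TZVP and 9.9 kcal/mol at ωB97X-D/def2-SVP.

Now I look at the two ends of the path. In the calculation, the step carries a -51.2 kcal/mol reaction energy at B3LYP-D3(BJ)/def2-SVP in the gas phase, in electronic energy, between the separate, relaxed molecules of the two sides. I keep the same order of levels. Next I write down a -38.8 kcal/mol reaction energy at B3LYP/6-31G(d)//B3LYP-D3(BJ)/def2-SVP in the gas phase, in electronic energy, between the separate, relaxed molecules of the two sides. Then comes a -41.4 kcal/mol reaction energy at B3LYP-D3(BJ)/def2-TZVP//B3LYP-D3(BJ)/def2-SVP in the gas phase, in electronic energy, between the separate, relaxed molecules of the two sides. After that I have a -47.0 kcal/mol reaction energy at M06-2X/def2-TZVP//B3LYP-D3(BJ)/def2-SVP in the gas phase, in electronic energy, between the separate, relaxed molecules of the two sides. My last entry is a -56.7 kcal/mol reaction energy at ωB97X-D/def2-SVP//B3LYP-D3(BJ)/def2-SVP in the gas phase, in electronic energy, between the separate, relaxed molecules of the two sides.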